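Bonds to make in `C[C:1]#[N+:4][S-:3].FC(F)(F)[N:8]=[CH2:9]>>C[C:1]1=[N:4][S:3][CH2:9][N:8]1C(F)(F)F`: C1-N8 and S3-C9 are the new ones. N8-C9 drops to a single bond. C1-N4 is drawn triple on the left and double on the right. As drawn, from left to right, this step is a 1,3-dipolar cycloaddition of a nitrile sulfide to an imine. Partner A is `C[C:1]#[N+:4][S-:3]`, which bears C1, S3 and N4, and partner B is `[CH2:9]=[N:8]C(F)(F)F`, which bears N8 and C9. A methyl group sits on C1, the trifluoromethyl group sits on N8, and C9 is a methylene end. S3 carries the formal negative charge of partner A, and N4 carries the formal positive one. The product is a five-membered ring.

Open questions for the saddle point: how long are the two new bonds there, how far has each come, which partner gives up charge, what does it cost to bend each partner into shape, and how high is the climb? The bond orders are of Wiberg's kind, in the IAO basis and the charges are IAO charges, at B3LYP-D3(BJ)/def2-SVP.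

Geometry comes next. The optimised structure has lengths of 2.17 Å for C1-N8 and 2.51 Å for S3-C9 at the transition state. For comparison, the finished ring has a C1-N8 distance of 1.42 Å at the product end of the path and an S3-C9 distance of 1.85 Å. Turning to bond orders, C1-N8 has covered 24% of the way to its product bond order at the transition state, and S3-C9 has covered 36% of the way to its product bond order. On average the two forming bonds stand at 30% of their change in bond order, with a synchronicity of 0.80 at the transition state. The saddle point is early, and the path runs in one stage.

Now the charge flow between the partners: partner A has given up 0.16 e of charge at the transition state, and partner B has taken up 0.16 e of charge at the transition state. On S3 the path runs from a charge of -0.13 e on S3 at the reactant end of the path to a charge of 0.02 e on S3 at the transition state.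

Energies now. Energies are given in electronic energy at ωB97M-V/def2-TZVP//B3LYP-D3(BJ)/def2-SVP in the gas phase, unless something else is named, and a barrier is counted from the separated molecules. What does the bending cost? Partner A needs 15.2 kcal/mol of electronic energy to distort partner A into its transition-state shape at B3LYP-D3(BJ)/def2-SVP in the gas phase. Partner B needs 6.1 kcal/mol of electronic energy to distort partner B into its transition-state shape at B3LYP-D3(BJ)/def2-SVP in the gas phase. Once bent, the two meet with an electronic interaction energy of -24.8 kcal/mol between the two distorted partners at the transition state at B3LYP-D3(BJ)/def2-SVP in the gas phase.

How high is the climb? The calculation gives a 0.2 kcal/mol barrier in electronic energy above the separated molecules at ωB97M-V/def2-TZVP//B3LYP-D3(BJ)/def2-SVP in the gas phase. Beside it stands a 9.1 kcal/mol barrier in electronic energy above the complex of the two partners at ωB97M-V/def2-TZVP//B3LYP-D3(BJ)/def2-SVP in the gas phase. Where does the step end? It ends at a reaction energy of -47.4 kcal/mol in electronic energy between the separate, relaxed molecules of the two sides at ωB97M-V/def2-TZVP//B3LYP-D3(BJ)/def2-SVP in the gas phase.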